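Question: for the addition of the two molecules below, how high is the barrier, how long are the two forming bonds at the saddle point, and where along the way does that saddle point lie?

The forecaster could see the drawn structures, the list of bonds that change, the level and the medium. It could see no energy, no length, no charge and no bond order of the calculation. To name the molecules: partner A is `[CH2:7]=[N+:3](C)[N-:8]C(C)=O`, which bears N3, C7 and N8, and partner B is `[CH2:5]=[CH:6]C(=O)OC`, which bears C5 and C6. In partner A the positively charged N3 carries a methyl group and stands between the methylene carbon C7 and the negatively charged N8, which bears an acetyl group. In partner B the terminal methylene carbon is C5, and C6 bears the ester group. The new bonds are C7-C6 and N8-C5, and with them a five-membered ring closes in the product `COC(=O)[C@@H:6]1[CH2:7][N:3](C)[N:8](C(C)=O)[CH2:5]1`. In the drawn structures C7-N3 drops to a single bond, and C6-C5 drops to a single bond as well.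

The forecaster reasoned that the ester group pulls density away from C5 and makes that carbon the electrophilic site. It thought that C6 could stabilise negative charge. On the other partner, N8 was expected to be the nucleophilic end, although the acetyl group should spread part of its charge. The forecaster concluded that N8 would reach for C5 in the manner of a conjugate addition. The N8-C5 distance was therefore expected to be the shorter of the two at the saddle point. The forecaster judged both partners to be activated, so that the climb should stay small. It expected the complex of the two partners to lie below the separated molecules, which would add to the height counted from there. The forecaster pictured forming bonds that are still long, yet it expected enough charge transfer to call the transition state central.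

Now the geometry of the exo saddle point, in which the ester carbonyl group is s-cis to the C6-C5 double bond. The optimised structure has a C7-C6 distance of 2.43 Å at the transition state. The forecast of 2.45 Å for C7-C6 came out 0.02 Å too long, which counts as a hit. The other new contact shows an N8-C5 distance of 2.12 Å. For this second length, the forecast of 2.15 Å for N8-C5 came out 0.03 Å too long, which counts as a hit.

An energy needs its convention: barriers are counted from the complex of the two partners; unless something else is named they are given in electronic energy with zero-point energy, in the gas phase, at ωB97M-V/def2-TZVP//B3LYP-D3(BJ)/def2-SVP. The calculation finds a barrier in electronic energy with zero-point energy above the complex of the two partners at ωB97M-V/def2-TZVP//B3LYP-D3(BJ)/def2-SVP in the gas phase that comes to 7.6 kcal/mol. As to the height, the blind forecast of 13.0 kcal/mol for the barrier in electronic energy with zero-point energy above the complex of the two partners at ωB97M-V/def2-TZVP//B3LYP-D3(BJ)/def2-SVP in the gas phase came out 5.4 kcal/mol too high. Beyond the saddle point the path ends with a reaction energy in electronic energy with zero-point energy between the minima at the two ends of the path at ωB97M-V/def2-TZVP//B3LYP-D3(BJ)/def2-SVP in the gas phase that comes to -39.6 kcal/mol.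

What remains is the place of the saddle point along the way, which is read from bond orders and charges; charges are IAO charges and bond orders are Wiberg bond orders in the IAO basis, at B3LYP-D3(BJ)/def2-SVP. In the computed structure C7-C6 has made 23% of its change in bond order at the transition state, and N8-C5 has made 33% of its change in bond order. On average the two forming bonds stand at 28% of their change in bond order. The two double bonds of the drawn structures show a bond order of 1.49 for C7-N3 and a bond order of 1.52 for C6-C5. As for charge passed between the molecules, partner A has given up 0.12 e of charge at the transition state. On the question of position, the blind forecast that the transition state would be central does not hold: the transition state is early.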